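The structures come first: `c1cc(Oc2ccccc2)cc(c1)CN1[CH2:4]CCNS1(=O)=O.c12c(C([N:3](C2=O)[O:5])=O)cccc1>>c1(Oc2ccccc2)cc(ccc1)CN1S(=O)(=O)NCC[CH:4]1.C1([N:3](C(c2c1cccc2)=O)[OH:5])=O`.

On the left stand the substrate and the phthalimide oxyl. The substrate is built on a ring of six atoms, with a sulfonyl group between two nitrogens, and one of those nitrogens carries a benzyl group with a phenoxy substituent. C4 is a ring carbon next to that nitrogen. On the right, C4 has lost H4 and O5 carries it: C4-H4 breaks and H4-O5 forms.

The drawing shows a hydrogen atom transfer to the phthalimide N-oxyl radical.

How high should the barrier be? The forecaster was given the drawings, the bonds that change, the method and the questions, but no number. The forecaster reasoned that the new oxygen-hydrogen bond would be fairly weak, so that the oxyl would take H4 only moderately well. It expected the lone pair of the neighbouring nitrogen to weaken C4-H4 by stabilising the developing radical, but it thought the sulfonyl group would pull on that lone pair and shrink the effect. It argued that the same pull would make C4 less hydridic, and it expected only a modest polar match with the electrophilic oxyl. The forecaster reasoned that the barrier in free energy would lie close to the electronic one, and it expected the lost zero-point energy of the carbon-hydrogen stretch to lower it somewhat.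

What should the transition state look like? The forecaster reasoned that a slightly uphill step should have a slightly late transition state, with H4 a little past the midpoint. It guessed a figure for each of the two distances there.

Now the energies. Counting starts at the partners' complex, with gas-phase free energy (low modes after Grimme, 298 K, 1 atm). The source of the energies and structures is OrbMol v2, a neural network potential. The potential imitates ωB97M-V with def2-TZVPD. A small network taught on related steps at the potential's target DFT level corrected each electronic energy.

This step has a barrier that comes to 18.0 kcal/mol. The blind guess of 14.0 kcal/mol for the barrier came out 4.0 kcal/mol too low. Only one starting conformer and arrangement of the partners was followed.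

And the energy of the whole step? It carries a reaction energy of 11.2 kcal/mol from the first minimum to the last, where the products lie together as one complex.

Next comes the geometry, beginning on the oxyl. N3-O5 is drawn as a single bond on both sides of the arrow. The computed structures have N3-O5 measuring 1.25 Å at the path's reactant end, an N3-O5 distance of 1.33 Å at the saddle point and an N3-O5 distance of 1.36 Å at the product end of the path.

How far is the bond that breaks stretched? The optimised structures have C4-H4 measuring 1.10 Å at the path's start and a C4-H4 distance of 1.32 Å in the transition state. The guess of 1.32 Å for C4-H4 came out right to the printed digit.

One distance remains, that of the new bond. The calculation places an H4-O5 distance of 0.99 Å at the product end of the path and an H4-O5 distance of 1.25 Å at the transition state. The forecast of 1.19 Å for H4-O5 lay 0.06 Å too short. The correction enters the electronic energy only, and the thermal terms are the potential's own.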